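Which bonds have to be made and which broken in `COC(=O)c1ccc([C@@H:5]2[CH:7]=[CH:9][CH2:8]2)cc1>>COC(=O)c1ccc(/[CH:5]=[CH:7]/[CH:9]=[CH2:8])cc1`? Start with C5-C8, the one bond that breaks. You can see where it sits by going round the reactant. The reactant holds a four-membered ring of carbon atoms. Going round it, you meet C5, C7, C9 and C8, and C8 is bonded back to C5. The ring's double bond lies between C7 and C9, C8 is a methylene group, and C5 carries one hydrogen and the aryl ring. That aryl ring has the ester group at the position opposite C5.

Now read the product. What has to be made? The same four carbons stand in an open chain, in the order C5, C7, C9, C8, with a double bond at each end and a single bond in the middle. Every neighbouring pair in that chain is already bonded in the reactant, so no new connection between atoms is needed. C5-C7 rises to a double bond. C9-C8 rises to a double bond. C7-C9 drops to a single bond. How many curved arrows do you need? Two: one runs from C5-C8 into C5-C7, the other from C7-C9 into C9-C8.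

Does any hydrogen move? No: C5, C7 and C9 carry one each on both sides of the arrow, and C8 carries two on both sides. C5 is a stereocentre in the reactant, and in the product it is a doubly bonded carbon, drawn with the aryl ring and C9 on opposite sides of C5-C7. The ester group and the aryl ring are drawn unchanged.

How high is the pass that you cross in this ring opening?

Energies are electronic, at B3LYP-D3(BJ)/def2-SVP; the barrier is counted from the minimum at the reactant end of the path; each number in a solvent rests on single points at the gas-phase geometries and is set against the gas phase; 0.5 kcal/mol or less counts as about the same. For breaking C5-C8, the calculation arrives at a barrier of 27.4 kcal/mol in the gas phase. For acetonitrile, the conductor-like model leaves the barrier unchanged to the tenth of a kcal/mol; SMD raises it by 0.5 kcal/mol: both count as about the same as in the gas phase. For toluene, the conductor-like model leaves the barrier unchanged to the tenth of a kcal/mol; SMD raises it by 0.6 kcal/mol: the first counts as about the same as in the gas phase. In the conductor-like model the barrier comes out about the same in acetonitrile and in toluene: 0.0 kcal/mol apart. The charges are IAO charges. The labelled atoms are C5, the ring carbon bearing the aryl ring, C7 and C9, the two carbons of the ring double bond, and C8, the ring methylene carbon; at them C5-C8 breaks, C5-C7 and C9-C8 rise to double bonds, and C7-C9 drops to a single bond. The labelled atoms bear about as much charge, whatever its sign, at the transition state as at the reactant end of the path. In every 100 steps computed alike whose labelled atoms bear about as much charge, signs aside, at the transition state, acetonitrile in the conductor-like model lowers the barrier in 55, raises it in 12 and leaves it about the same in 33: this step belongs to the 33 with about the same barrier; in SMD acetonitrile leaves this step's barrier about the same.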